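`C[C:3]#[N+:4][O-:1].c1cncc([CH:2]=[CH2:5])c1>>C[C:3]1=[N:4][O:1][CH2:5][C@H:2]1c1cccnc1`

`N#Cc1ccc([C:3]#[N+:4][O-:1])cc1.c1cncc([CH:2]=[CH2:5])c1>>N#Cc1ccc([C:3]2=[N:4][O:1][CH2:5][C@@H:2]2c2cccnc2)cc1`

Each of the two reactions drawn here, read from left to right, is a 1,3-dipolar cycloaddition of a nitrile oxide to an alkene.

The methyl member and the 4-cyanophenyl member share their alkene and their reacting atoms. The alkene is a pyridine ring with a vinyl group on the ring carbon two bonds away from the ring nitrogen. Its inner vinyl carbon, C2, is attached to the pyridine ring and carries one hydrogen. Its outer vinyl carbon, C5, is a methylene end.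

The other molecule in each reaction is a nitrile oxide: a chain of C3, N4 and O1, drawn with a triple bond between C3 and N4, a positive charge on N4 and a negative charge on O1.

Two new bonds form in the same step: C3-C2 and O1-C5. C3-N4 drops to a double bond, and C2-C5 drops to a single bond. None of the drawn bonds breaks.

The one group that is changed is the group on C3. In the methyl member it is a methyl group. In the 4-cyanophenyl member it is a benzene ring joined to C3 through one ring carbon, with a cyano group on the ring carbon directly opposite. C3 is one of the atoms that takes on a new bond, and the changed group sits directly on it.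

Each product is a neutral five-membered ring made of C3, N4, O1, C5 and C2. C3 still carries its methyl or 4-cyanophenyl group, and it is double-bonded to N4. C5 is a methylene group bonded to O1. C2 carries the pyridine ring and one hydrogen, and it is a stereocentre as drawn.

All barriers here are electronic energies in the gas phase; two barriers that lie 1.0 kcal/mol or less apart count as too close to call; no structure is optimised anew for either level: the geometries are those of B3LYP-D3(BJ)/def2-SVP; the zero of both barriers is the separated molecules. At B3LYP-D3(BJ)/def2-SVP, the methyl member has a barrier of 9.0 kcal/mol and the 4-cyanophenyl member one of 8.3 kcal/mol; the gap, 0.7 kcal/mol, is too close to call. The barriers at ωB97M-V/def2-TZVP are 12.6 kcal/mol for the methyl member and 11.5 kcal/mol for the 4-cyanophenyl member; the 4-cyanophenyl member's is the lower by 1.1 kcal/mol. The barriers move by +3.6 kcal/mol for the methyl member and by +3.2 kcal/mol for the 4-cyanophenyl member between B3LYP-D3(BJ)/def2-SVP and ωB97M-V/def2-TZVP; the gap between the two, counted as the 4-cyanophenyl member's barrier less the methyl member's, changes from -0.7 kcal/mol to -1.1 kcal/mol, by 0.4 kcal/mol. Taking the counted pairs of the class together, 781 pairs of 884 reactions, barriers move by 4.8 kcal/mol in the median, gaps by 0.3 kcal/mol, each taken without its sign; in eight of ten pairs the gap moves by 0.6 kcal/mol at most; of the 445 pairs whose gap is called at B3LYP-D3(BJ)/def2-SVP, the order is kept at ωB97M-V/def2-TZVP by 409, turned round by none and too close to call for 36; the count holds this pair too. With a further pair of the class in view, carry the gap over from B3LYP-D3(BJ)/def2-SVP to ωB97M-V/def2-TZVP unchanged and allow 0.6 kcal/mol, which covers eight cases of ten; a barrier by itself moves by 4.8 kcal/mol in the median, at least twice as far as a gap (0.3 kcal/mol); none of these numbers says how accurate either level is. For this pair the gap's move is 0.4 kcal/mol: within the 0.6 kcal/mol of eight in ten; at B3LYP-D3(BJ)/def2-SVP the two are too close to call; at ωB97M-V/def2-TZVP the 4-cyanophenyl member has the lower barrier.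

How often such an estimate holds was counted on some computed cases of the class; for further cases it may hold less often.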